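`[H]/[N:8]=[C:9](\C)C[CH:7]([C:6]#C)[NH2:5]`

You begin with the ring of six reacting atoms at the saddle point, N8, C9, C6, C7, N5 and H5, in this step: `[H]/[N:8]=[C:9](\C)C[CH:7]([C:6]#C)[NH2:5]>>[H]/[N:5]=[CH:7]/C[C:9](C)([C:6]#C)[NH2:8]`. Sorted by what happens to the bonds, this step stands with steps that start from one molecule, from two public data sets, recomputed at one level, in which likewise a carbon-carbon bond forms, a hydrogen-nitrogen bond forms, a carbon-carbon bond breaks, a hydrogen-nitrogen bond breaks, a carbon-nitrogen single bond becomes a double bond and a carbon-nitrogen double bond becomes a single bond. The class takes in which changing bonds share an atom and leaves out all else in a structure; in size the members go up to 10 non-hydrogen atoms.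

What is the starting molecule? It is an open carbon chain that carries two nitrogen groups. C9 is an imine carbon: it bears a methyl group and a double bond to N8, and N8 bears one hydrogen. A methylene group links C9 to C7. C7 bears one hydrogen, the amino group on N5, and the ethynyl group, which is attached through its carbon C6. H5 is one of the two hydrogens on N5.

What happens at C7 and N5? C7-C6 breaks, and N5-H5 breaks. Which new bonds take up C6 and H5? C9-C6 forms, and N8-H5 forms. And what of the two carbon-nitrogen bonds? C7-N5 rises to a double bond, and C9-N8 drops to a single bond.

What is new in the product? C9 now bears the ethynyl group and an amino group on N8, beside its methyl group and the methylene link. C7 has become an imine carbon with one hydrogen, and N5 bears one hydrogen.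

In this class one molecule passes through the saddle point; its barriers here are measured from the minimum at the reactant end of the path, at B3LYP-D3(BJ)/def2-SVP, on that level's own geometries and harmonic frequencies, the gas ideal at 1 atm, 298.15 K. From electronic to Gibbs free energy a barrier adds three changes: zero-point energy, thermal enthalpy, and entropy times minus the temperature. This step has an electronic barrier of 56.9 kcal/mol; in free energy it stands at 53.8 kcal/mol: a correction of -3.1 kcal/mol. -3.1 kcal/mol is the median correction over 39 of the class's steps, and -4.5 kcal/mol to -2.0 kcal/mol holds four in five of them; the step told here lies inside that range. For a further step of the class: its electronic barrier less 3.1 kcal/mol, margin 1.4 kcal/mol: enough in at least four of five counted steps. On this step the rule predicts 53.8 kcal/mol, the calculation finds 53.8 kcal/mol, 0.0 kcal/mol away, inside the margin.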